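Let us start with what is drawn on the board: `FC(F)(F)/[CH:6]=[CH:5]\[CH2:3][O:2][CH:1]=[CH2:8]`. A trifluoromethyl group sits on C6, one end of the C5-C6 double bond. C5 is joined to the methylene carbon C3, and C3 hangs on the ether oxygen O2. On the other side of O2 we find a vinyl group, C1 joined to the terminal methylene C8. So we have two double bonds, linked through a carbon and an oxygen, and the chain from C8 round to C6 counts six atoms.

Now the product, `FC(F)(F)[C@H:6]([CH2:8][CH:1]=[O:2])[CH:5]=[CH2:3]`. C8-C6 forms, and O2-C3 breaks. C1-O2 rises to a double bond, which gives the aldehyde. C3-C5 rises to a double bond as well, and that is the new vinyl group. C8-C1 drops to a single bond, and C5-C6 drops to a single bond. C6 now carries four different groups, the trifluoromethyl group among them, and is a stereocentre.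

At the saddle point the reacting atoms form a ring of six atoms, and the optimised structure has it as a boat.

What do we want to know? How high is the barrier of this step, and how much does the number depend on the level at which we evaluate the energy? What does the reaction give back? Before any energy goes on the board we fix our convention: barriers are counted from the reactant at its lowest located minimum; unless something else is named they are given in electronic energy, in the gas phase, at B3LYP-D3(BJ)/def2-SVP.

With that settled, the calculation finds a barrier of 33.6 kcal/mol in electronic energy above the reactant at its lowest located minimum at B3LYP-D3(BJ)/def2-SVP in the gas phase. For the two sides of the equation we write down a reaction energy of -17.7 kcal/mol in electronic energy between the separate, relaxed molecules of the two sides at B3LYP-D3(BJ)/def2-SVP in the gas phase.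

We keep the same optimised structures and take single points on them, one level after another. We begin with the level that shares the basis set, which yields a barrier of 36.5 kcal/mol in electronic energy above the reactant at its lowest located minimum at PBE0-D3(BJ)/def2-SVP//B3LYP-D3(BJ)/def2-SVP in the gas phase. As for the shift, set against B3LYP-D3(BJ)/def2-SVP, PBE0-D3(BJ)/def2-SVP//B3LYP-D3(BJ)/def2-SVP raises the barrier, counted from the reactant at its lowest located minimum, by 3.0 kcal/mol, both in electronic energy in the gas phase. Beside it stands a reaction energy of -19.2 kcal/mol in electronic energy between the separate, relaxed molecules of the two sides at PBE0-D3(BJ)/def2-SVP//B3LYP-D3(BJ)/def2-SVP in the gas phase.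

Then comes the third level on our board, with a barrier of 40.3 kcal/mol in electronic energy above the reactant at its lowest located minimum at ωB97X-D/def2-TZVP//B3LYP-D3(BJ)/def2-SVP in the gas phase. Its energy balance is a reaction energy of -19.5 kcal/mol in electronic energy between the separate, relaxed molecules of the two sides at ωB97X-D/def2-TZVP//B3LYP-D3(BJ)/def2-SVP in the gas phase. And for the barrier, set against B3LYP-D3(BJ)/def2-SVP, ωB97X-D/def2-TZVP//B3LYP-D3(BJ)/def2-SVP raises the barrier, counted from the reactant at its lowest located minimum, by 6.8 kcal/mol, both in electronic energy in the gas phase.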